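Start with the groups on and beside the reacting carbons in `C[C:9]([CH:4]=[CH2:2])=[CH2:1].C/[CH:8]=[CH:3]/[N+](=O)[O-]>>C[C:9]1=[CH:4][CH2:2][C@H:8](C)[C@@H:3]([N+](=O)[O-])[CH2:1]1`. C1 and C2 are the two methylene ends of the diene `[CH2:2]=[CH:4][C:9](=[CH2:1])C`; a methyl group sits on C9, beside C1, and C4, beside C2, carries a hydrogen. The partner `C/[CH:8]=[CH:3]/[N+](=O)[O-]` carries a nitro group on C3 and a methyl group on C8, drawn trans across their double bond.

As drawn, from left to right, this step is a Diels-Alder reaction.

The left side holds two molecules. The diene has two double bonds, C9-C1 and C2-C4, joined through the single bond C4-C9. The nitroalkene has one double bond, C8-C3. The right side holds one molecule, `C[C:9]1=[CH:4][CH2:2][C@H:8](C)[C@@H:3]([N+](=O)[O-])[CH2:1]1`, a cyclohexene whose six ring atoms are C9, C4, C2, C8, C3 and C1.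

Two new bonds link the two molecules. C2-C8 forms between a methylene end and the carbon with the methyl group, and C1-C3 forms between the other methylene end and the carbon with the nitro group. C2-C4 drops to a single bond. C9-C1 drops to a single bond. C8-C3 drops to a single bond. C4-C9 rises to a double bond. No atom leaves either molecule. C1 and C2 are the two ring methylene groups of the product, and C8 and C3 are drawn there as stereocentres.

For both reaction energies the reactant side's energy is taken off the product side's: a difference between the separate, relaxed molecules of the two sides; geometries, harmonic frequencies and energies are all computed at B3LYP-D3(BJ)/def2-SVP in the gas phase; in this class two molecules become one; 298.15 K, every species an ideal gas at 1 atm. This step has an electronic reaction energy of -48.7 kcal/mol; in free energy it stands at -29.6 kcal/mol: a correction of +19.1 kcal/mol. By itself the entropy term is +15.0 kcal/mol: of two molecules' translation and rotation only one molecule's is left in the product; the remaining +4.1 kcal/mol of the correction comes from zero-point energy and thermal enthalpy. Over all 22,021 computed steps in which two molecules become one, whatever their class, none larger than 28 non-hydrogen atoms, the median correction is +18.1 kcal/mol, four in five from +16.1 kcal/mol to +19.7 kcal/mol; so a step of no known class is estimated by its electronic reaction energy plus 18.1 kcal/mol, with 2.0 kcal/mol as the margin. That count is mostly of cycloadditions, though, and a whole class of any kind can lie outside its margin, often at about 15 kcal/mol. In this one class 4,078 steps are counted: median correction +18.9 kcal/mol, four fifths of them between +17.3 kcal/mol and +19.7 kcal/mol; the step told here stands inside that range. The class's rule gives a further step's reaction energy in free energy as its electronic reaction energy plus 18.9 kcal/mol, give or take 1.6 kcal/mol, that range's farthest reach from its median; neither margin says how accurate a reaction energy is at this level: each measures the spread of the correction. On this step the coarser rule gives -30.6 kcal/mol against -29.6 kcal/mol computed: 1.0 kcal/mol apart, inside the coarser rule's margin of 2.0 kcal/mol. By the class's median, -48.7 kcal/mol plus 18.9 kcal/mol, the estimate for this step is -29.8 kcal/mol: a gap of 0.2 kcal/mol to the computed -29.6 kcal/mol, inside the class's margin of 1.6 kcal/mol; of the two the class's rule lands nearer.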